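Two groups sit on the tetrazole ring of `CC(C)Oc1ccc(-[c:5]2[n:4][n:2][n:3](C)[n:9]2)o1>>CC(C)Oc1ccc([C:5]#[N+:9][N-:3]C)o1.[N:4]#[N:2]`: a methyl group on N3 and a furan ring on C5. As drawn, from left to right, this step is a loss of dinitrogen from a 2-substituted tetrazole to a nitrile imine. The furan is joined to C5 through a ring carbon next to its oxygen, and the other carbon next to that oxygen carries an isopropoxy group. The tetrazole is a five-membered ring of one carbon and four nitrogens; read round the ring, the atoms are C5, N4, N2, N3 and N9, with N9 bonded to C5. N9 is the atom between C5 and N3, and N4 and N2 are the adjacent pair on the other side. None of N2, N4 or N9 carries a substituent. The reactant has no formal charge. Two bonds break: C5-N4 and N3-N2. The pair N2 and N4 comes away as `N#N`, drawn with a triple bond between these two atoms. The other product, `C[N-:3][N+:9]#[C:5]c1ccc(OC(C)C)o1`, is an open chain. In it, C5-N9 is drawn as a triple bond, N9 bears a formal positive charge and N3 a formal negative charge. C5 has two neighbours there, N9 and the furan carbon, and N3 has two, N9 and the methyl carbon. The zero of every barrier is the reactant at its lowest located minimum; every barrier here is an electronic energy at B3LYP-D3(BJ)/def2-SVP; every structure stays as optimised in the gas phase; a solvent model changes the energy alone. From the gas phase to a conductor-like polarizable continuum model of toluene this step's barrier goes from 42.5 kcal/mol to 44.3 kcal/mol, a shift of +1.8 kcal/mol with the change of medium. Looking at all 274 counted steps of this class, the shift of the barrier has +1.7 kcal/mol as its median and +0.6 kcal/mol to +2.0 kcal/mol as the span of eight in ten; this step belongs to those counted and lies within that span. As for a further step of this class, add 1.7 kcal/mol to its barrier in the gas phase to estimate the one in the conductor-like model of toluene; the margin that goes with the estimate is 1.1 kcal/mol, the farthest that the span runs from its median; the margin is on the shift alone, not on how true the continuum model is; with 1.1 kcal/mol of margin on 1.7 kcal/mol, eight cases of ten share the sign of the shift, while its size runs from +0.6 kcal/mol to +2.0 kcal/mol. For the step at hand, 42.5 kcal/mol plus 1.7 kcal/mol gives 44.2 kcal/mol, while the conductor-like model of toluene gives 44.3 kcal/mol; the gap, 0.1 kcal/mol, lies inside the margin; the barrier in the gas phase, left as it is, lies 1.8 kcal/mol from the value computed in the conductor-like model of toluene.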